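How far apart do two calculations on the same geometries put the barrier of this step, and what do I allow on a next step of its kind?

Let us read the groups on the reacting atoms off the drawing: `N[C:5](O)=[O:4].O=[C:6]=[N:7]O>>N[C@:5]1(O)[O:4][C:6](=O)[N:7]1O`. The bonds that change in this step: a carbon-nitrogen bond forms, a carbon-oxygen bond forms, a carbon-nitrogen double bond becomes a single bond and a carbon-oxygen double bond becomes a single bond; the members of its class, steps that start from two molecules, drawn from a public data set and recomputed here, share this pattern. For the class it counts which bonds change and which of them share an atom, nothing else in the molecules; no member has more than 9 non-hydrogen atoms.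

The molecule on the left is carbamic acid. Its carbon, C5, carries an amino group and a hydroxyl group, and O4 is the oxygen double-bonded to it. The molecule on the right is an isocyanate with a hydroxyl group on nitrogen: C6 has two neighbours, N7 and a terminal oxygen, and is double-bonded to each, while N7 also carries the hydroxyl group. Each molecule brings one pair of reacting atoms, C5 and O4 from the acid, C6 and N7 from the isocyanate. C5-N7 forms between the carbon of the acid and the nitrogen of the isocyanate, and O4-C6 forms between the oxygen of the acid and the carbon of the isocyanate. C5-O4 drops to a single bond, and N7-C6 drops to a single bond. At the saddle point the reacting atoms form a ring of four atoms. New in the product is a four-membered ring in which C5 bears the amino and hydroxyl groups and is a stereocentre as drawn, C6 bears a carbonyl oxygen and N7 bears the hydroxyl group.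

On geometries from B3LYP-D3(BJ)/def2-SVP throughout: electronic energies in the gas phase, with barriers from the separated molecules. At M06-2X/def2-TZVP this step's barrier is 19.9 kcal/mol, at ωB97M-V/def2-TZVP 19.2 kcal/mol: a move by -0.7 kcal/mol. For that change the class's median is -1.5 kcal/mol over 88 steps computed alike; eight of ten lie between -2.3 kcal/mol and -0.9 kcal/mol; this step lies over the upper end of that span. For a next step of this class computed alike, add the class's median to its barrier at M06-2X/def2-TZVP and allow 0.8 kcal/mol either way for the barrier at ωB97M-V/def2-TZVP: in the class itself that held for eight of ten or more of the steps. Left as it stands, this step's 19.9 kcal/mol at M06-2X/def2-TZVP lies 0.7 kcal/mol from its barrier at ωB97M-V/def2-TZVP; with the median added the sum reads 18.4 kcal/mol and misses by 0.8 kcal/mol: within the allowance; here the barrier at M06-2X/def2-TZVP taken as it is lies nearer than the sum; the allowance is the longer of the span's two sides from the median, so a step beyond the end nearer the median can still lie within the allowance. This step is itself among the 88 steps counted.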